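`CC(C)(C)[C:2](=[CH2:1])[CH-:3][N+:6]#[C:5]C`

A tert-butyl group sits on C2, the carbon that carries the methylene end C1, and a methyl group sits on C5, the carbon triply bonded to N6. C3, which stands between C2 and N6, bears one hydrogen. The reaction as drawn is `CC(C)(C)[C:2](=[CH2:1])[CH-:3][N+:6]#[C:5]C>>CC(C)(C)[C:2]1=[CH:3][N:6]=[C:5](C)[CH2:1]1`. The step drawn here, read from left to right, is a 1,5-electrocyclisation of a C-vinyl nitrile ylide. The reactant is an open chain running from C1 through C2, C3 and N6 to C5, with a formal negative charge on C3 and a formal positive charge on N6. Its two chain ends, C1 and C5, are unbonded. The product is a neutral molecule built on a five-membered ring that contains one nitrogen atom. The one new bond on the product side is C5-C1, which closes the ring between the methylene carbon and the carbon bearing the methyl group. No bond of the reactant is gone. C2-C1 drops to a single bond, and C3-C2 rises to a double bond. C5-N6, drawn triple in the reactant, is drawn double in the product. In the product, C1 links C2 and C5 as a ring methylene, and N6 has two bonded partners, C3 and C5. The formal charges on C3 and N6 are absent from the product side. Reaction energies are differences between the reactant and the product, each at its lowest located minimum; the comparison is of electronic energies in the gas phase; both levels are run on one set of geometries, from B3LYP-D3(BJ)/def2-SVP. The reaction energy of this step is -43.9 kcal/mol at B3LYP-D3(BJ)/def2-SVP, -42.9 kcal/mol at B3LYP-D3(BJ)/def2-TZVP: the reaction energy shifts by +1.0 kcal/mol. Among the 99 steps counted for this class, the median shift is +1.2 kcal/mol and eight of ten fall between +0.6 kcal/mol and +1.9 kcal/mol; this step is among those counted and lies inside that span. For a further step of this class, add 1.2 kcal/mol to the value at B3LYP-D3(BJ)/def2-SVP, and the result estimates its reaction energy at B3LYP-D3(BJ)/def2-TZVP, with a margin of 0.7 kcal/mol, as far as that span reaches from the median; the margin is on the shift between the two levels alone, not on how accurate either level is. For this step the rule yields -43.9 kcal/mol plus 1.2 kcal/mol, that is -42.7 kcal/mol, against -42.9 kcal/mol at B3LYP-D3(BJ)/def2-TZVP, 0.2 kcal/mol away, inside the margin. This step's reaction energy is better taken from ωB97M-V/def2-TZVP, which on the same geometries gives -52.4 kcal/mol.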